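What the forecaster could see was limited to the drawn structures, the list of bonds that change, the level of theory and the medium; no length, bond order or energy from the calculation was in view. The structures themselves are quickly described: partner A is `[CH2:1]=[CH:8]/[CH:6]=[CH:9]/OC`, which bears C1, C6, C8 and C9, and partner B is `[CH2:3]=[CH:7]C(=O)OC`, which bears C3 and C7. In partner A a methoxy group stands on C9, at one end of a chain of four carbon atoms whose other end is the methylene carbon C1. In partner B a methyl ester group stands on C7, and C3 is the unsubstituted methylene end. The whole change reads `CO/[CH:9]=[CH:6]/[CH:8]=[CH2:1].COC(=O)[CH:7]=[CH2:3]>>COC(=O)[C@@H:7]1[C@@H:9](OC)[CH:6]=[CH:8][CH2:1][CH2:3]1`. Two new bonds are needed, C1-C3 forms and C9-C7 forms, and with them a ring of six atoms closes. Of the drawn double bonds, C1-C8 drops to a single bond, C6-C9 drops to a single bond and C3-C7 drops to a single bond, while C8-C6 rises to a double bond.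

From these structures the forecaster reasoned toward the geometry of the saddle point. It reasoned that the methoxy group would push electron density along the chain toward C1. The forecaster thought that the ester group would leave C3 as the site readiest to accept that density. The bond between these two atoms was therefore expected to be the further developed of the two at the transition state, while the bond between the two substituted carbons was expected to trail and to remain much the longer. With such long contacts the forecaster judged that partner A would be only slightly deformed toward the product, so that the transition state should lie early on the path. For the energy, the forecaster assumed a small electronic barrier, and it reasoned that bringing two free molecules into one would add a further cost in free energy.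

The calculation locates an exo transition state in which the ester carbonyl group is s-cis to the C3-C7 double bond and the six reacting atoms form the ring, and the path runs in one stage. At this point the geometry shows C1-C3 at 2.03 Å and C9-C7 at 2.56 Å at the transition state. For comparison, the finished ring has a C1-C3 distance of 1.53 Å at the product end of the path and a C9-C7 distance of 1.54 Å. A convention is needed for the electronic description: by bond order is meant the Wiberg bond order in the IAO basis, by charge the IAO charge, at B3LYP-D3(BJ)/def2-SVP. On that measure C1-C3 has made 48% of its change in bond order at the transition state, and C9-C7 has made 22% of its change in bond order. The calculation also finds that on average the two forming bonds stand at 35% of their change in bond order. As to the flow of charge between the two molecules, partner A has given up 0.17 e of charge at the transition state.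

The energies require a convention as well: unless something else is named, an energy here is a free energy (low modes after Grimme, 1 atm) at PBE0-D3(BJ)/def2-SVP on geometries from B3LYP-D3(BJ)/def2-SVP in the gas phase, and a barrier is counted from the separated molecules. The calculation gives a barrier of 22.8 kcal/mol in free energy (low modes after Grimme, 1 atm) above the separated molecules at PBE0-D3(BJ)/def2-SVP//B3LYP-D3(BJ)/def2-SVP in the gas phase. How strongly this figure depends on the functional and the basis set is part of what is shown for this case: on this one geometry the barrier in free energy (low modes after Grimme, 1 atm) above the separated molecules in the gas phase comes to 24.6 kcal/mol at B3LYP-D3(BJ)/def2-SVP, 28.0 kcal/mol at M06-2X/def2-SVP, 28.4 kcal/mol at ωB97M-V/def2-SVP, 32.2 kcal/mol at ωB97M-V/def2-TZVP and 22.8 kcal/mol at PBE0-D3(BJ)/def2-SVP. The electronic part can be taken apart at the level of the geometry, where the 18.0 kcal/mol of electronic energy to distort partner A, the 10.4 kcal/mol of electronic energy to distort partner B and the electronic interaction energy of -19.4 kcal/mol between them add up to the barrier of 9.0 kcal/mol in electronic energy above the separated molecules at B3LYP-D3(BJ)/def2-SVP in the gas phase.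

The guesses can now be taken one at a time. For the bond between the two unsubstituted ends, the blind forecast of 2.10 Å for C1-C3 at the transition state came out 0.07 Å too long, which counts as a hit. For the bond between the two substituted carbons, the forecast of 2.70 Å for C9-C7 came out 0.14 Å too long, which counts as a hit. On the position of the saddle point along the path, the blind forecast that the transition state would be early holds: the transition state is early. On the height of the saddle point, the blind forecast of 24.0 kcal/mol for the barrier in free energy (low modes after Grimme, 1 atm) above the separated molecules at PBE0-D3(BJ)/def2-SVP//B3LYP-D3(BJ)/def2-SVP in the gas phase came out 1.2 kcal/mol too high, which counts as a hit.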